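We start, unhurried, with what sits on the reacting atoms in `O=[C:4]=[CH:2]C(F)(F)F.CC(C)(C)OC[CH:8]=[O:5]>>CC(C)(C)OC[C@@H:8]1[C@@H:2](C(F)(F)F)[C:4](=O)[O:5]1`. On the left, C2 bears a hydrogen and a trifluoromethyl group and is double-bonded to C4, the middle carbon of the ketene, which is double-bonded in turn to its own oxygen. On the partner, C8 bears a hydrogen and a tert-butoxymethyl group and is double-bonded to O5. C2-C8 and C4-O5 are the two new bonds, while C2-C4 drops to a single bond and C8-O5 drops to a single bond. The ring we draw on the right has four atoms. As drawn, from left to right, this step is a [2+2] cycloaddition of a ketene with a carbonyl compound to a beta-lactone.

What should happen, going by the structures alone? One would expect a lone pair on O5 to engage the empty orbital at C4. The forecaster reasoned that C4-O5 would therefore change before C2-C8. It pictured C2 swinging in on C8 afterwards to close the ring, as a second stage behind the saddle point. The forecaster judged that the single transition state would be central. It reasoned that the trifluoromethyl group on C2 would make C4 a better acceptor for the oxygen, and that the barrier should be lower than for a plain ketene.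

Now we turn to the calculation and walk the path from the reactant end. Barriers are counted from the complex of the two partners; unless something else is named they are given in electronic energy, in the gas phase, at B3LYP-D3(BJ)/def2-SVP. Throughout, by bond order is meant the Wiberg bond order in the IAO basis. Let us keep our eyes on C2-C8 and C4-O5: at 1% of the stretch of the path in which the bonds change the electronic energy at B3LYP-D3(BJ)/def2-SVP in the gas phase is 14.3 kcal/mol above the complex of the two partners, with C2-C8 at 2.70 Å (bond order 0.03), C4-O5 at 2.19 Å (0.12).

Where does the transition state lie? The transition state lies at 41% of the stretch of the path in which the bonds change. How high does that saddle point stand? The calculation arrives at a barrier of 28.9 kcal/mol in electronic energy above the complex of the two partners at ωB97M-V/def2-TZVP//B3LYP-D3(BJ)/def2-SVP in the gas phase. Beside it stands a barrier of 26.6 kcal/mol in electronic energy above the complex of the two partners at B3LYP-D3(BJ)/def2-SVP in the gas phase. The blind forecast of 23.0 kcal/mol for the barrier in electronic energy above the complex of the two partners at B3LYP-D3(BJ)/def2-SVP in the gas phase came out 3.6 kcal/mol too low. On the place of the saddle point among the bond changes, the blind forecast that the transition state would be central holds: the two forming bonds have made 45% of their change in bond order at the transition state, on average: by that measure (under 40% early, over 60% late) it is central; where it lies on the way, in per cent of the stretch, is another measure.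

Do C4-O5 and C2-C8 change in sequence, or at one time? The blind forecast that C4-O5 would change before C2-C8 along the path has the numbers leaning in its favour: they put C4-O5 ahead, though not by enough on every measure for a firm call. The forecast that the path would run in two stages does not hold: along the path the bonds change in one stage.

We look at C2-C8 and C4-O5 once again on the other side of the saddle point: at 50% of the stretch of the path in which the bonds change the electronic energy at B3LYP-D3(BJ)/def2-SVP in the gas phase is 25.4 kcal/mol above the complex of the two partners, with C2-C8 at 2.24 Å (bond order 0.51), C4-O5 at 1.51 Å (0.76). At 50% of that stretch the path is not yet at its end: the energy there lies 51.9 kcal/mol above the minimum at the product end of the path. The calculation finds a reaction energy in electronic energy between the minima at the two ends of the path at B3LYP-D3(BJ)/def2-SVP in the gas phase that comes to -26.5 kcal/mol.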